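`COC(=O)[C:4]1=[C:8](c2ccc(Br)cc2)[C@H:6]2O[C@@H:3]1[CH:9]=[CH:2]2`

Look first at what sits on the reacting atoms. C4 carries the ester group, C8 carries the bromophenyl ring, and a double bond joins C4 and C8. C3 and C6 are the bridgeheads, each bound to the bridging oxygen, and C2 and C9 share the other double bond. Write the reaction out: `COC(=O)[C:4]1=[C:8](c2ccc(Br)cc2)[C@H:6]2O[C@@H:3]1[CH:9]=[CH:2]2>>COC(=O)[C:4]#[C:8]c1ccc(Br)cc1.o1[cH:6][cH:2][cH:9][cH:3]1`. As drawn, from left to right, this step is a retro-Diels-Alder loss of an alkyne from a 7-oxanorbornadiene to a furan.

Which bonds must change? C6-C8 and C3-C4 break. C4-C8 rises to a triple bond, C6-C2 and C9-C3 each rise to a double bond, and C2-C9 drops to a single bond. The ring holding the oxygen leaves as furan, and the alkyne keeps the ester group and the bromophenyl ring.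

What would you predict from the drawing alone? The forecaster reasoned that trading two sigma bonds for two extra pi bonds would be costly. Against that cost, the forecaster expected help from the opening of the bicyclic framework and from the furan that forms. The forecaster judged the gain in conjugation through the alkyne to be small. The forecaster concluded that the step would be uphill, and that the barrier should sit clearly above the reaction energy.

How high is the climb, then? The level is ωB97M-V/def2-TZVP//B3LYP-D3(BJ)/def2-SVP in the gas phase and the energies are given in electronic energy, unless something else is named; a barrier is counted from the reactant at its lowest located minimum. The calculation finds a barrier in electronic energy above the reactant at its lowest located minimum at ωB97M-V/def2-TZVP//B3LYP-D3(BJ)/def2-SVP in the gas phase that comes to 41.4 kcal/mol. On the height of the climb, the blind forecast of 30.0 kcal/mol for the barrier in electronic energy above the reactant at its lowest located minimum at ωB97M-V/def2-TZVP//B3LYP-D3(BJ)/def2-SVP in the gas phase was 11.4 kcal/mol too low.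

Is that bare number the only one you can quote? Walk through the kinds of energy one at a time. Next on the ladder comes a barrier in electronic energy with zero-point energy above the reactant at its lowest located minimum at ωB97M-V/def2-TZVP//B3LYP-D3(BJ)/def2-SVP in the gas phase that comes to 38.9 kcal/mol. Then you meet a barrier in enthalpy above the reactant at its lowest located minimum at ωB97M-V/def2-TZVP//B3LYP-D3(BJ)/def2-SVP in the gas phase that comes to 39.5 kcal/mol.

The free energy of activation is the difference in free energy between the transition state and the reactant, the quantity that enters a rate constant. The first figure of that kind is a barrier in free energy (harmonic, 1 atm) above the reactant at its lowest located minimum at ωB97M-V/def2-TZVP//B3LYP-D3(BJ)/def2-SVP in the gas phase that comes to 37.6 kcal/mol. Treat the low modes differently and you have a barrier in free energy (low modes after Grimme, 1 atm) above the reactant at its lowest located minimum at ωB97M-V/def2-TZVP//B3LYP-D3(BJ)/def2-SVP in the gas phase that comes to 38.1 kcal/mol. Change the standard state and you find a barrier in free energy (harmonic, 1 M) above the reactant at its lowest located minimum at ωB97M-V/def2-TZVP//B3LYP-D3(BJ)/def2-SVP in the gas phase that comes to 37.6 kcal/mol. Both changes at once leave a barrier in free energy (low modes after Grimme, 1 M) above the reactant at its lowest located minimum at ωB97M-V/def2-TZVP//B3LYP-D3(BJ)/def2-SVP in the gas phase that comes to 38.1 kcal/mol.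

Now keep the geometries and change the method. With the saddle point and the minima on both sides kept as optimised at B3LYP-D3(BJ)/def2-SVP, the barrier in electronic energy above the reactant at its lowest located minimum in the gas phase comes to 35.6 kcal/mol at B3LYP-D3(BJ)/def2-SVP, 39.4 kcal/mol at M06-2X/6-31G(d), 41.6 kcal/mol at PBE0-D3(BJ)/def2-SVP, 41.3 kcal/mol at ωB97X-D/def2-TZVP and 41.4 kcal/mol at ωB97M-V/def2-TZVP. How far does each method move the number? Take them in turn. First, going from B3LYP-D3(BJ)/def2-SVP to M06-2X/6-31G(d)//B3LYP-D3(BJ)/def2-SVP, in electronic energy in the gas phase, raises the barrier, counted from the reactant at its lowest located minimum, by 3.8 kcal/mol. Next, going from B3LYP-D3(BJ)/def2-SVP to PBE0-D3(BJ)/def2-SVP//B3LYP-D3(BJ)/def2-SVP, in electronic energy in the gas phase, raises the barrier, counted from the reactant at its lowest located minimum, by 6.0 kcal/mol. Finally, going from B3LYP-D3(BJ)/def2-SVP to ωB97X-D/def2-TZVP//B3LYP-D3(BJ)/def2-SVP, in electronic energy in the gas phase, raises the barrier, counted from the reactant at its lowest located minimum, by 5.7 kcal/mol.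

Where does the step lead? The path ends with a 14.5 kcal/mol reaction energy in electronic energy between the minima at the two ends of the path at ωB97M-V/def2-TZVP//B3LYP-D3(BJ)/def2-SVP in the gas phase. The same two minima also give an 11.8 kcal/mol reaction energy in electronic energy between the minima at the two ends of the path at B3LYP-D3(BJ)/def2-SVP in the gas phase. Full separation gives a 19.5 kcal/mol reaction energy in electronic energy between the separate, relaxed molecules of the two sides at ωB97M-V/def2-TZVP//B3LYP-D3(BJ)/def2-SVP in the gas phase. The blind forecast of 11.0 kcal/mol for the reaction energy in electronic energy between the separate, relaxed molecules of the two sides at ωB97M-V/def2-TZVP//B3LYP-D3(BJ)/def2-SVP in the gas phase was 8.5 kcal/mol too low.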